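What can be said about this barrier before anything is computed for this molecule? To begin, only what the drawings tell. The reactant is `C=[C:6]1[C-:4](C)/[N+:3]1=[N:8]/C`. It holds a ring of three atoms: N3, C4 and C6. N3 is drawn with a positive formal charge and a double bond to N8 outside the ring; C4 is drawn with a negative formal charge and bears a methyl group; C6 carries a methylene end by a double bond. The product is `C=[C:6]=[C:4](C)/[N:3]=[N:8]/C`, an open chain with no formal charges drawn.

Which bonds must change to get from the one drawing to the other? N3-C6 breaks, and with it the ring opens. C4-C6 rises to a double bond, so that C6 ends up with two double bonds in a row. N3 keeps its link to C4 and its link to N8. The whole event takes place within a single molecule.

How high is the climb for this ring opening? A number of that kind needs its convention stated, and here the level is ωB97M-V/def2-TZVP//B3LYP-D3(BJ)/def2-SVP in the gas phase and the energies are given in electronic energy, unless something else is named; a barrier is counted from the minimum at the reactant end of the path. For this reaction the saddle point lies at a barrier of 8.4 kcal/mol in electronic energy above the minimum at the reactant end of the path at ωB97M-V/def2-TZVP//B3LYP-D3(BJ)/def2-SVP in the gas phase. And what does the opened chain give back? The path ends with a reaction energy of -40.4 kcal/mol in electronic energy between the minima at the two ends of the path at ωB97M-V/def2-TZVP//B3LYP-D3(BJ)/def2-SVP in the gas phase.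

Now the sceptic's real question: how near could one have come with knowledge of related reactions alone? That depends on what counts as related, and on how many such reactions stand behind the numbers.

The members of the class share this much: N3-C6 breaks, and C4-C6 and N3-N8 change their bond order, from one reactant molecule, in the RGD1 data set, computed anew at B3LYP-D3(BJ)/def2-SVP. Nothing else is shared by rule. The numbers of the class are counted over 33 of the reactions of this class from the RGD1 data set that we have computed anew, drawn by lot, each with a path of our own that joins its two ends.

What does this set offer as an anchor? It has a median barrier of the class of 10.2 kcal/mol in electronic energy above the minimum at the reactant end of the path. How is the bottom end of the spread placed? There the set shows a 10th-percentile barrier of the class of 7.0 kcal/mol. The other side of the energy balance is a median reaction energy of the class of -50.7 kcal/mol in electronic energy.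

A median belongs to no single member, so what happens when it is used for a molecule outside the count? For the present case, the class card's estimate of 10.2 kcal/mol for the barrier in electronic energy above the minimum at the reactant end of the path at ωB97M-V/def2-TZVP//B3LYP-D3(BJ)/def2-SVP in the gas phase, made without this reaction, came out 1.8 kcal/mol too high. How good is such a figure when tried on the set itself? The test yields a mean absolute error of 2.7 kcal/mol for the card's own estimate of the barrier in electronic energy (the median of the other members), each member left out in turn, and for 61% of the members the left-out estimate lies within two kcal/mol of the calculated barrier.

Energy is one thing; where along the stretch of the breaking bond does the saddle point stand? The set has a median N3-C6 length of 1.83 Å at the transition states of the class and a 90th-percentile N3-C6 length of 1.93 Å. Carried over to this molecule, the class card's estimate of 1.84 Å for N3-C6 at the transition state, made without this reaction, came out 0.13 Å too long. The optimised saddle point itself has an N3-C6 distance of 1.71 Å at the transition state, and by the calculation's own sorting this is an early transition state.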